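The groups on the reacting atoms can be read directly from the drawing of the reaction, `COC[C:8]#[N+:2][N-:1]C.CN(C)[C:7]#[N:3]>>COC[c:8]1[n:2][n:1](C)[c:7](N(C)C)[n:3]1`. On one side, C8 carries a methoxymethyl group and stands in a triple bond to N2, which bears the formal positive charge. N1, next to N2, bears the formal negative charge and a methyl group. On the other side, C7 carries a dimethylamino group and stands in a triple bond to N3, a terminal nitrogen with no substituent.

As drawn, from left to right, this step is a 1,3-dipolar cycloaddition of a nitrile imine to a cyano group.

The two sides of the drawing differ by two new bonds: C8-N3 forms, and N1-C7 forms. The product, `COC[c:8]1[n:3][c:7](N(C)C)[n:1](C)[n:2]1`, has a five-membered ring made of C8, N2, N1, C7 and N3, with the methoxymethyl group on C8, the methyl group on N1 and the dimethylamino group on C7. The links C8-N2, N2-N1 and N3-C7 remain within that ring. N2 and N3 carry no substituent in the product. The charges drawn on N2 and N1 are absent from the product, whose ring atoms carry no formal charge. Both new bonds join the two partners, and what the drawing leaves open concerns the path between the two ends.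

Two conventions apply to the numbers that come next. What follows is electronic energy at B3LYP-D3(BJ)/def2-SVP in the gas phase, with each barrier counted from the complex of the two partners, wherever nothing else is named. By bond order is meant the Wiberg bond order in the IAO basis, by charge the IAO charge.

Where on the path does the transition state lie? The transition state lies at 22% of the stretch of the path in which the bonds change. And how far have the two forming bonds come there? The two forming bonds have made 19% of their change in bond order at the transition state, on average: by that measure (under 40% early, over 60% late) it is early; where it lies on the way, in per cent of the stretch, is another measure. And how high is the barrier? The computed climb comes out as a 13.9 kcal/mol barrier above the complex of the two partners, in electronic energy at B3LYP-D3(BJ)/def2-SVP in the gas phase. Right beside it stands a 14.0 kcal/mol barrier above the complex of the two partners, in electronic energy at ωB97M-V/def2-TZVP//B3LYP-D3(BJ)/def2-SVP in the gas phase.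

Look at the atom pairs C8 with N3 and N1 with C7: the point at 24% of the stretch of the path in which the bonds change has an electronic energy at B3LYP-D3(BJ)/def2-SVP in the gas phase of 13.7 kcal/mol above the complex of the two partners, with 1.91 Å for C8-N3 (bond order 0.42), 2.53 Å for N1-C7 (0.14).

Do the two new bonds change together or one after the other? Along the path N1-C7 lags behind C8-N3. Where along the stretch does each of the two bonds reach the midpoint of its change? C8-N3 is half changed at 33% of the stretch of the path in which the bonds change, and N1-C7 is half changed at 72% of that stretch.

Then turn again to the atom pairs C8 with N3 and N1 with C7: the point at 98% of the stretch of the path in which the bonds change has an electronic energy at B3LYP-D3(BJ)/def2-SVP in the gas phase of 47.4 kcal/mol below the complex of the two partners, with 1.37 Å for C8-N3 (bond order 1.26), 1.53 Å for N1-C7 (1.09).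

From the point at 98% of that stretch the energy has 26.5 kcal/mol yet to fall to the minimum at the product end of the path. The calculation gives a reaction energy of -73.9 kcal/mol between the minima at the two ends of the path, in electronic energy at B3LYP-D3(BJ)/def2-SVP in the gas phase.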